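How high is the barrier for opening this four-membered ring, and how far does that number differ from one level of theory to another?

Start with the bonds that have to be made and broken. In `C[Si](C)(C)[C@@H:2]1[C:8](C)=[CH:3][CH2:6]1>>C[Si](C)(C)/[CH:2]=[C:8](/C)[CH:3]=[CH2:6]`, C6-C2 breaks, and no two atoms that were apart become bonded. C2, C8, C3 and C6 make up the four-membered ring, with the trimethylsilyl group on C2 and the methyl group on C8. In the drawn product, C3-C8 drops to a single bond, C6-C3 rises to a double bond and C8-C2 rises to a double bond.

The step drawn here, read from left to right, is an electrocyclic ring opening of a cyclobutene.

The saddle point and the minima on both sides were optimised at B3LYP-D3(BJ)/def2-SVP in the gas phase, and every other level is a single point on those geometries. That leaves three questions for you to hold on to. How high is the barrier at the geometry's own level? What does each of the other levels give? And how far does each of them stand from the geometry's own level?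

Unless something else is named, an energy here is an electronic energy at B3LYP-D3(BJ)/def2-SVP in the gas phase and a barrier is counted from the reactant at its lowest located minimum. For the opening of the ring, the calculation finds a 33.5 kcal/mol barrier at B3LYP-D3(BJ)/def2-SVP in the gas phase, in electronic energy, above the reactant at its lowest located minimum.

Now take the single points, one name after another. The first of them brings a 35.9 kcal/mol barrier at M06-2X/6-311+G(d,p)//B3LYP-D3(BJ)/def2-SVP in the gas phase, in electronic energy, above the reactant at its lowest located minimum. Changing the basis set alone brings a 35.7 kcal/mol barrier at M06-2X/def2-TZVP//B3LYP-D3(BJ)/def2-SVP in the gas phase, in electronic energy, above the reactant at its lowest located minimum. Moving on to the next pair of levels, we meet a 39.8 kcal/mol barrier at ωB97X-D/def2-SVP//B3LYP-D3(BJ)/def2-SVP in the gas phase, in electronic energy, above the reactant at its lowest located minimum. Its partner with the other basis set gives a 37.8 kcal/mol barrier at ωB97X-D/def2-TZVP//B3LYP-D3(BJ)/def2-SVP in the gas phase, in electronic energy, above the reactant at its lowest located minimum.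

Now the energy of the product against the reactant. The geometry's own level has a reaction energy of -8.8 kcal/mol at B3LYP-D3(BJ)/def2-SVP in the gas phase, in electronic energy, between the reactant and the product, each at its lowest located minimum. Keeping the same order of levels, we start with a reaction energy of -7.1 kcal/mol at M06-2X/6-311+G(d,p)//B3LYP-D3(BJ)/def2-SVP in the gas phase, in electronic energy, between the reactant and the product, each at its lowest located minimum. Next comes a reaction energy of -7.9 kcal/mol at M06-2X/def2-TZVP//B3LYP-D3(BJ)/def2-SVP in the gas phase, in electronic energy, between the reactant and the product, each at its lowest located minimum. The third single point has a reaction energy of -2.8 kcal/mol at ωB97X-D/def2-SVP//B3LYP-D3(BJ)/def2-SVP in the gas phase, in electronic energy, between the reactant and the product, each at its lowest located minimum. The fourth has a reaction energy of -5.7 kcal/mol at ωB97X-D/def2-TZVP//B3LYP-D3(BJ)/def2-SVP in the gas phase, in electronic energy, between the reactant and the product, each at its lowest located minimum.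

That brings us to your second question, and we go through the barriers once more in that order. To begin with, set against B3LYP-D3(BJ)/def2-SVP, M06-2X/6-311+G(d,p)//B3LYP-D3(BJ)/def2-SVP raises the barrier, counted from the reactant at its lowest located minimum, by 2.4 kcal/mol; both barriers are in electronic energy in the gas phase. With the basis set changed, set against B3LYP-D3(BJ)/def2-SVP, M06-2X/def2-TZVP//B3LYP-D3(BJ)/def2-SVP raises the barrier, counted from the reactant at its lowest located minimum, by 2.2 kcal/mol; both barriers are in electronic energy in the gas phase. For the third single point, set against B3LYP-D3(BJ)/def2-SVP, ωB97X-D/def2-SVP//B3LYP-D3(BJ)/def2-SVP raises the barrier, counted from the reactant at its lowest located minimum, by 6.3 kcal/mol; both barriers are in electronic energy in the gas phase. And for the fourth, set against B3LYP-D3(BJ)/def2-SVP, ωB97X-D/def2-TZVP//B3LYP-D3(BJ)/def2-SVP raises the barrier, counted from the reactant at its lowest located minimum, by 4.3 kcal/mol; both barriers are in electronic energy in the gas phase.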